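Student: When somebody quotes "the barrier" for this cycloaddition, which number do they mean?

Tutor: Look at the structures before any number. In `C[CH:5]=[N+:2]=[N-:8]` the carbon C5 carries a methyl group and a hydrogen, and is joined through N2 to the terminal nitrogen N8. In `C[C:9]([N+](=O)[O-])=[CH2:7]` the carbon C9 bears a methyl group and the nitro group, and C7 is a plain methylene end. C5-C9 forms and N8-C7 forms in the same step, and the product `C[C@@H:5]1[N:2]=[N:8][CH2:7][C@@:9]1(C)[N+](=O)[O-]` is a five-membered ring. C9-C7 and C5-N2 each drop to a single bond.

A forecaster who saw only these structures reasoned that C5 is the nucleophilic end of the diazo compound and that the nitro group leaves the alkene short of electrons. It reasoned that this polarity should make the addition easier than with a plain alkene. The forecaster thought that joining two substituted carbons would take some of that advantage back. For the reaction energy, the forecaster argued that two pi bonds are traded for two sigma bonds, and it expected a large release of energy.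

Now a convention is needed: barriers are counted from the separated molecules; unless something else is named they are given in electronic energy, in the gas phase, at ωB97M-V/def2-TZVP//B3LYP-D3(BJ)/def2-SVP. On those terms the saddle point stands for a 9.9 kcal/mol barrier in electronic energy above the separated molecules at ωB97M-V/def2-TZVP//B3LYP-D3(BJ)/def2-SVP in the gas phase. On the height of the climb, the blind forecast of 12.0 kcal/mol for the barrier in electronic energy above the separated molecules at ωB97M-V/def2-TZVP//B3LYP-D3(BJ)/def2-SVP in the gas phase lies 2.1 kcal/mol over the calculated value. The product side comes out as a -40.4 kcal/mol reaction energy in electronic energy between the separate, relaxed molecules of the two sides at ωB97M-V/def2-TZVP//B3LYP-D3(BJ)/def2-SVP in the gas phase. The blind forecast of -32.0 kcal/mol for the reaction energy in electronic energy between the separate, relaxed molecules of the two sides at ωB97M-V/def2-TZVP//B3LYP-D3(BJ)/def2-SVP in the gas phase lies 8.4 kcal/mol over the calculated value.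

That was one kind of energy. With the vibrations of the resting molecules counted in, the same saddle point means an 11.7 kcal/mol barrier in electronic energy with zero-point energy above the separated molecules at ωB97M-V/def2-TZVP//B3LYP-D3(BJ)/def2-SVP in the gas phase. Thermal terms lead to a 10.8 kcal/mol barrier in enthalpy above the separated molecules at ωB97M-V/def2-TZVP//B3LYP-D3(BJ)/def2-SVP in the gas phase. The next kind is a 25.1 kcal/mol barrier in free energy (harmonic, 1 atm) above the separated molecules at ωB97M-V/def2-TZVP//B3LYP-D3(BJ)/def2-SVP in the gas phase. Handling the soft vibrations differently leaves a 25.1 kcal/mol barrier in free energy (low modes after Grimme, 1 atm) above the separated molecules at ωB97M-V/def2-TZVP//B3LYP-D3(BJ)/def2-SVP in the gas phase. The standard state of a free energy for dissolved species is a fixed reference concentration of one mole per litre for every species, in place of a reference pressure. Quoted that way, you get a 23.2 kcal/mol barrier in free energy (harmonic, 1 M) above the separated molecules at ωB97M-V/def2-TZVP//B3LYP-D3(BJ)/def2-SVP in the gas phase.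

Next, keep the geometries and change the level: the barrier in electronic energy above the separated molecules in the gas phase, always with the saddle point and the minima on both sides as optimised at B3LYP-D3(BJ)/def2-SVP, comes to 6.1 kcal/mol at B3LYP-D3(BJ)/def2-SVP, 13.0 kcal/mol at B3LYP/6-31G(d), 5.2 kcal/mol at PBE0-D3(BJ)/def2-SVP, 12.0 kcal/mol at ωB97X-D/def2-TZVP and 9.9 kcal/mol at ωB97M-V/def2-TZVP. Taken singly, set against B3LYP-D3(BJ)/def2-SVP, B3LYP/6-31G(d)//B3LYP-D3(BJ)/def2-SVP raises the barrier, counted from the separated molecules, by 6.9 kcal/mol, both in electronic energy in the gas phase. Likewise, set against B3LYP-D3(BJ)/def2-SVP, ωB97X-D/def2-TZVP//B3LYP-D3(BJ)/def2-SVP raises the barrier, counted from the separated molecules, by 5.9 kcal/mol, both in electronic energy in the gas phase. For the third level, set against B3LYP-D3(BJ)/def2-SVP, PBE0-D3(BJ)/def2-SVP//B3LYP-D3(BJ)/def2-SVP moves the barrier, counted from the separated molecules, by 1.0 kcal/mol, which counts as about the same, both in electronic energy in the gas phase.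

The medium comes at the end. For the polar solvent, going from the gas phase to the SMD (solvation model based on density) continuum model of acetonitrile at B3LYP-D3(BJ)/def2-SVP, in electronic energy, moves the barrier, counted from the separated molecules, by 0.5 kcal/mol, which counts as about the same. For the other one, going from the gas phase to the SMD (solvation model based on density) continuum model of toluene at B3LYP-D3(BJ)/def2-SVP, in electronic energy, moves the barrier, counted from the separated molecules, by 0.0 kcal/mol, which counts as about the same.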